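Here is the step on the board: `Fc1ccccc1[C:6](=[O:7])/[CH:2]=[CH:9]\[O:1][SiH3:5]>>Fc1ccccc1/[C:6]([O:7][SiH3:5])=[CH:2]/[CH:9]=[O:1]`. Start on the left. What sits on the reacting atoms? Si5 is a silyl group carrying three hydrogens, and it is bonded to O1. O1 is bonded to C9, C9 is joined by a double bond to C2, and C2 is bonded to C6. C6 carries O7 as a carbonyl oxygen, and it also carries a benzene ring with a fluorine on the ring carbon next to the point of attachment. C2 and C9 each carry one hydrogen. Now the right side. Si5 stands on O7, O1 is a carbonyl oxygen on C9, and the carbon-carbon double bond lies between C6 and C2. Which bonds change? O7-Si5 forms and O1-Si5 breaks. C9-O1 rises to a double bond, and C6-C2 rises to a double bond. O7-C6 drops to a single bond, and C2-C9 drops to a single bond.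

As drawn, from left to right, this step is a 1,5-shift of a silyl group between the two oxygens of a silyl enol ether of a 1,3-dicarbonyl compound.

That leaves you three questions. How high is the barrier for this transfer of Si5? From where do you count it? And what happens to the number when you keep the structures and change the level?

You need the terms in place now: unless something else is named, an energy here is an electronic energy at ωB97M-V/def2-TZVP on geometries from B3LYP-D3(BJ)/def2-SVP in the gas phase, and a barrier is counted from the reactant at its lowest located minimum. How high, then? The calculation gives a barrier of 5.5 kcal/mol in electronic energy above the reactant at its lowest located minimum at ωB97M-V/def2-TZVP//B3LYP-D3(BJ)/def2-SVP in the gas phase.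

Now the starting point. The drawing has one molecule on each side, so there are two partners nowhere in this count. What you do have is the minimum that the path itself reaches at its reactant end, a starting point of its own. Counted from there, the step has a barrier of 5.5 kcal/mol in electronic energy above the minimum at the reactant end of the path at ωB97M-V/def2-TZVP//B3LYP-D3(BJ)/def2-SVP in the gas phase.

What about the level? Keep the geometries and change only the method behind the energy. With the saddle point and the minima on both sides kept as optimised at B3LYP-D3(BJ)/def2-SVP, the barrier in electronic energy above the reactant at its lowest located minimum in the gas phase comes to 5.3 kcal/mol at B3LYP-D3(BJ)/def2-SVP, 7.2 kcal/mol at M06-2X/6-311+G(d,p), 5.2 kcal/mol at M06-2X/6-31G(d), 4.1 kcal/mol at PBE0-D3(BJ)/def2-TZVP and 5.5 kcal/mol at ωB97M-V/def2-TZVP.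

Each of these can be set against the level of the geometries themselves, so take them one at a time. From B3LYP-D3(BJ)/def2-SVP to M06-2X/6-311+G(d,p)//B3LYP-D3(BJ)/def2-SVP the barrier, counted from the reactant at its lowest located minimum, rises by 1.9 kcal/mol; both barriers are in electronic energy in the gas phase. Next, from B3LYP-D3(BJ)/def2-SVP to M06-2X/6-31G(d)//B3LYP-D3(BJ)/def2-SVP the barrier, counted from the reactant at its lowest located minimum, moves by 0.1 kcal/mol, which counts as about the same; both barriers are in electronic energy in the gas phase. And from B3LYP-D3(BJ)/def2-SVP to PBE0-D3(BJ)/def2-TZVP//B3LYP-D3(BJ)/def2-SVP the barrier, counted from the reactant at its lowest located minimum, falls by 1.2 kcal/mol; both barriers are in electronic energy in the gas phase.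

Where does the step lead, then? The path shows a reaction energy in electronic energy between the minima at the two ends of the path at B3LYP-D3(BJ)/def2-SVP in the gas phase that comes to 0.9 kcal/mol. The step has a reaction energy in electronic energy between the minima at the two ends of the path at ωB97M-V/def2-TZVP//B3LYP-D3(BJ)/def2-SVP in the gas phase that comes to 1.2 kcal/mol.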